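`C=[C:1]([NH2:8])[CH2:3]O[C:2](CC)=[O:4]`

The drawing shows an ester of propanoic acid: C1 is an alkene carbon carrying a terminal methylene and an amino group, N8 of that group holds H8 and one further hydrogen, and C3 next to C1 is a methylene bearing the ester oxygen. As drawn, the step is `C=[C:1]([NH2:8])[CH2:3]O[C:2](CC)=[O:4]>>CC[C:2]1([OH:4])O[CH2:3]1.C=[C:1]=[NH:8]`. The steps of one class all share one pattern of changing bonds between the same elements; in this step a carbon-carbon bond forms, a hydrogen-oxygen bond forms, a carbon-carbon bond breaks, a hydrogen-nitrogen bond breaks, a carbon-nitrogen single bond becomes a double bond and a carbon-oxygen double bond becomes a single bond; the members are steps that start from one molecule, taken from a public data set and computed anew. For the class it counts which bonds change and which of them share an atom, nothing else in the molecule; no member has more than 10 non-hydrogen atoms.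

The ester oxygen links C3 to the carbonyl carbon C2, which also carries the ethyl group and the carbonyl oxygen O4. One molecule goes in and two come out. C3-C1 breaks, and that parts the methylene C3 from the alkene carbon C1. C3-C2 forms and closes the three-membered ring of the epoxide `CC[C:2]1([OH:4])[CH2:3]O1`, made up of C2, C3 and the ester oxygen. N8-H8 breaks and O4-H8 forms, while C2-O4 drops to a single bond, and C2 now bears the ethyl group and a hydroxyl group. C1-N8 rises to a double bond. In the second product `C=[C:1]=[NH:8]`, C1 stands between the terminal methylene and N8 with a double bond to each, and N8 bears one hydrogen. At the saddle point the reacting atoms form a ring of six atoms: C1, C3, C2, O4, H8 and N8.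

Gas phase, electronic energies, barriers from the minimum at the reactant end of the path; the geometries come from B3LYP-D3(BJ)/def2-SVP. +3.3 kcal/mol: by so much this step's barrier moves from M06-2X/def2-TZVP, 95.2 kcal/mol, to ωB97M-V/def2-TZVP, 98.5 kcal/mol. In its class, 60 steps computed alike, the same change comes to +0.2 kcal/mol in the median and to between -0.9 kcal/mol and +2.9 kcal/mol in eight of ten: this step lies over the upper end of that span. The class's median move is small, +0.2 kcal/mol, so it is the allowance that counts; take the barrier at M06-2X/def2-TZVP of a next step computed alike and add the median of its class; the barrier at ωB97M-V/def2-TZVP should lie within 2.7 kcal/mol of that: of the steps counted, eight of ten or more bear that out. If nothing is added, this step's barrier at M06-2X/def2-TZVP is 3.3 kcal/mol off the one at ωB97M-V/def2-TZVP; the class's median added gives a sum of 95.4 kcal/mol, 3.1 kcal/mol away: outside the allowance. This step belongs to the 60 steps counted.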